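What happens to the atoms in `CS(=O)(=O)[CH-:4][S@@+:8](C)[CH2:7][CH:2]=[CH2:6]>>CS(=O)(=O)[C@@H:4]([CH2:6][CH:2]=[CH2:7])[S:8]C`, and how high is its barrier?

C6-C4 has to form and C7-S8 has to break: one bond made, one bond broken. Let us read the left side slowly. C4 carries one hydrogen, the methylsulfonyl group and a formal negative charge. It is bonded to S8, which carries a formal positive charge, a methyl group and the allyl chain. That chain runs from S8 to C7, a methylene carbon, then to C2, which has one hydrogen, and then to C6, the terminal methylene, with a double bond between C2 and C6.

Now the right side. C4 keeps its hydrogen, its methylsulfonyl group and its bond to S8, and it has gained a carbon substituent. That substituent is attached through C6, the terminal atom of the chain on the left. C7, the carbon that held sulfur, is now the terminal methylene. So the allyl group has moved from S8 to C4 and has turned end for end on the way. S8 now has two bonds, one to its methyl group and one to C4, and neither S8 nor C4 bears a formal charge.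

Follow the electron pairs as bookkeeping. The lone pair on C4 becomes C6-C4, a new bond. The pi pair of the double bond shifts along the chain: C6-C2 drops to a single bond and C2-C7 rises to a double bond. C7-S8 breaks, and its pair stays on S8. All four changes belong to the same step. S8 is a stereocentre on the left, with its lone pair as the fourth group, and C4 is a stereocentre on the right.

Now for the height of the barrier.

Each number in a solvent rests on single points at the gas-phase geometries, in electronic energy at B3LYP-D3(BJ)/def2-SVP, and is set against the gas phase; the barrier is counted from the minimum at the reactant end of the path; up to 0.5 kcal/mol counts as about the same.

The calculation finds a barrier of 4.4 kcal/mol in the gas phase.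

The methyl group on S8 stands unchanged in both structures as drawn.

Acetonitrile raises the barrier by 0.6 kcal/mol in the conductor-like model and raises it by 0.1 kcal/mol in SMD: the second counts as about the same as in the gas phase.

Toluene raises the barrier by 0.4 kcal/mol in the conductor-like model and lowers it by 0.3 kcal/mol in SMD: both count as about the same as in the gas phase.

Acetonitrile and toluene leave the barrier about where the other does, 0.2 kcal/mol apart, both in the conductor-like model.

By charge is meant the IAO charge.

The labelled atoms as drawn are C4, S8 and the three allyl carbons C7, C2 and C6, and at them C6-C4 forms, C7-S8 breaks, C2-C7 rises to a double bond and C6-C2 drops to a single bond.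

At the transition state the labelled atoms bear 0.38 e less charge, signs aside, than at the reactant end of the path.

Take 100 steps computed alike whose labelled atoms bear over 0.10 e less charge, signs aside, at the transition state: acetonitrile in the conductor-like model lowers the barrier in 31 of them, leaves it about the same in 36 and raises it in 33; this step is among the 33 with the higher barrier; in SMD acetonitrile leaves this step's barrier about the same.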